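`C[C:5]1(C)[C:4](=O)[O:7][C@H:9]1C(F)(F)F`

Two methyl groups sit on C5, a carbonyl oxygen sits on C4, and C9 bears one hydrogen and the one group that varies. These three carbons and the oxygen O7 form a four-membered lactone ring, with O7 between C4 and C9 and with C5 closing the ring between C9 and C4. The four reactants are `C[C:5]1(C)[C:4](=O)[O:7][C@H:9]1C(F)(F)F` with a trifluoromethyl group on C9, `CC(C)(C)[C@@H]1OC(=O)C1(C)C` with a tert-butyl group, `CC1(C)C(=O)O[C@@H]1c1ccncc1` with a 4-pyridyl group and `CC1(C)C(=O)O[C@@H]1C=O` with a formyl group. In the trifluoromethyl member the change runs `C[C:5]1(C)[C:4](=O)[O:7][C@H:9]1C(F)(F)F>>C[C:5](C)=[CH:9]C(F)(F)F.O=[C:4]=[O:7]`. Two bonds break, C5-C4 and C9-O7. C5-C9 rises to a double bond in the alkene. O7-C4 rises to a double bond in carbon dioxide, which takes up C4, O7 and the carbonyl oxygen. No new pair of atoms becomes bonded.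

The varied group is attached directly to C9, the carbon that gives up O7, and in the alkene it stands directly on the new double bond. As drawn, the atoms around C4 and C5 do not vary. The four groups fall into two pairs. In the trifluoromethyl and tert-butyl members, C9 is joined to a saturated carbon that bears three fluorines or three methyl groups. In the 4-pyridyl and formyl members, C9 is joined to a carbon that is part of a double bond as drawn: a carbon of a six-membered ring with the nitrogen opposite it in the one case, and a carbon bearing a hydrogen and a doubly bonded oxygen in the other. The alkenes `CC(C)=Cc1ccncc1` and `CC(C)=CC=O` place the new double bond next to a second unsaturated unit, whereas `CC(C)=CC(F)(F)F` and `CC(C)=CC(C)(C)C` have none in that position.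

The forecaster reasoned that the C9-O7 bond would stretch ahead of the C5-C4 bond and that C9 would carry positive character at the transition state. The forecaster judged that the barrier would depend chiefly on how well the group on C9 would tolerate that positive charge. The 4-pyridyl group was expected to offer conjugation to an electron-deficient C9. The forecaster also expected the new double bond to become conjugated with the ring in the product. The tert-butyl group was expected to come next through inductive donation to the cationic centre. The formyl group should destabilise positive charge on C9 by withdrawal, and that withdrawal was expected to outweigh any conjugation. The forecaster thought that the trifluoromethyl group would be the strongest inductive acceptor with no compensating conjugation. The forecaster concluded that the barriers would rise in that sequence.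

For the energies that come next, barriers are counted from the reactant at its lowest located minimum; unless something else is named they are given in electronic energy, in the gas phase, at ωB97M-V/def2-TZVP//B3LYP-D3(BJ)/def2-SVP. The blind forecast that the barriers would rise in the order the 4-pyridyl member, the tert-butyl member, the formyl member and the trifluoromethyl member does not hold: in rising order of the barrier in electronic energy above the reactant at its lowest located minimum at ωB97M-V/def2-TZVP//B3LYP-D3(BJ)/def2-SVP in the gas phase: the tert-butyl member, 40.8 kcal/mol; the 4-pyridyl member, 45.7 kcal/mol; the formyl member, 47.2 kcal/mol; the trifluoromethyl member, 49.1 kcal/mol. The series spans a range of 8.3 kcal/mol between the lowest and the highest value of the barrier in electronic energy above the reactant at its lowest located minimum at ωB97M-V/def2-TZVP//B3LYP-D3(BJ)/def2-SVP in the gas phase in the series.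

The next quantity to set beside these values belongs to the reaction as a whole. Taking both sides of the reaction, in rising order of the reaction energy in electronic energy between the separate, relaxed molecules of the two sides at ωB97M-V/def2-TZVP//B3LYP-D3(BJ)/def2-SVP in the gas phase: the formyl member, -13.7 kcal/mol; the trifluoromethyl member, -12.1 kcal/mol; the 4-pyridyl member, -9.4 kcal/mol; the tert-butyl member, -6.1 kcal/mol. Does the reaction energy go along with the barrier here? Among the four members, in five of the six pairs that differ in both, the lower barrier in electronic energy above the reactant at its lowest located minimum at ωB97M-V/def2-TZVP//B3LYP-D3(BJ)/def2-SVP in the gas phase goes with the higher reaction energy between the separate, relaxed molecules of the two sides, in the other one with the lower.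

Attention turns to the saddle point itself. Charges are IAO charges and bond orders are Wiberg bond orders in the IAO basis, at B3LYP-D3(BJ)/def2-SVP. For the bond to the carbonyl carbon, in rising order of the length of C5-C4 at the transition state: the 4-pyridyl member, 1.76 Å, and the tert-butyl member, 1.78 Å, and the formyl member, 1.79 Å, about the same; the trifluoromethyl member, 1.84 Å. At the ring oxygen, in rising order of the length of C9-O7 at the transition state: the trifluoromethyl member, 2.06 Å; the formyl member, 2.11 Å; the tert-butyl member, 2.18 Å, and the 4-pyridyl member, 2.19 Å, about the same. Does the C9-O7 distance at the transition state go along with the barrier? Among the four members, in every pair that differs in both, the lower barrier in electronic energy above the reactant at its lowest located minimum at ωB97M-V/def2-TZVP//B3LYP-D3(BJ)/def2-SVP in the gas phase goes with the longer C9-O7 distance at the transition state; in one further pair the barrier differs though that distance does not.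

Each member's two breaking bonds can also be compared directly. At the transition state of the trifluoromethyl member, C5-C4 is less advanced than C9-O7, and at the transition state of the formyl member, C5-C4 is less advanced than C9-O7. In the remaining pair, at the transition state of the 4-pyridyl member, C9-O7 is further along than C5-C4, and C9-O7 is further along than C5-C4 at the transition state of the tert-butyl member. As to the position on the path, the transition state of the trifluoromethyl member is late. In the calculation, the transition state of the tert-butyl member is central, the transition state of the 4-pyridyl member is central and the transition state of the formyl member is central.

The charges give a last set of values across the members. On O7, in rising order of the charge on O7 at the transition state: the tert-butyl member, -0.53 e, and the 4-pyridyl member, -0.52 e, about the same; the formyl member, -0.49 e, and the trifluoromethyl member, -0.48 e, about the same. The ring carbons come next, with C5 with a charge of -0.06 e at the transition state of the trifluoromethyl member and C4 with a charge of 0.59 e. Beside them stand C5 with a charge of -0.04 e at the transition state of the formyl member and C4 with a charge of 0.58 e. At C9, in rising order of the charge on C9 at the transition state: the trifluoromethyl member, 0.03 e, and the formyl member, 0.04 e, about the same; the 4-pyridyl member, 0.09 e; the tert-butyl member, 0.12 e. Does the charge on C9 at the transition state go along with the barrier? Among the four members, in every pair that differs in both, the lower barrier in electronic energy above the reactant at its lowest located minimum at ωB97M-V/def2-TZVP//B3LYP-D3(BJ)/def2-SVP in the gas phase goes with the more positive charge on C9 at the transition state; in one further pair the barrier differs though that charge does not.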